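Groups around the reacting atoms, as drawn in `N[CH2:5][NH:9][C:3](=O)O>>[H]/[N:9]=[CH:5]\N.O=[CH:3]O`: an amino group on C5, a carbonyl oxygen and a hydroxyl group on C3, and N9 between those two carbons.

The steps of one class all share one pattern of changing bonds between the same elements; in this step a carbon-hydrogen bond forms, a carbon-hydrogen bond breaks, a carbon-nitrogen bond breaks and a carbon-nitrogen single bond becomes a double bond; the members are steps that start from one molecule, taken from two public data sets and computed anew.

Of a structure only the changing bonds, and which of them have an atom in common, decide on membership; 10 non-hydrogen atoms is the largest member's size.

Now the step itself. The reactant is a single open-chain molecule, a carbamic acid whose nitrogen N9 carries an aminomethyl group. C3 is the acid carbon, C5 is a methylene carbon, and H5 is one of the two hydrogens on C5. N9 bears one hydrogen of its own. Two molecules come out of this one: C5-H5 breaks, and N9-C3 breaks as well, which cuts the acid carbon away from the nitrogen. At the saddle point, C3, H5, C5 and N9 make up a ring of four atoms. New in the products: C3-H5 forms, and C3 now bears the former H5, the carbonyl oxygen and the hydroxyl group, which makes it the carbon of formic acid. C5-N9 rises to a double bond, and C5 now bears the amino group and one hydrogen, while N9 bears one hydrogen. That second product is formamidine.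

Measured from the minimum at the reactant end of the path, the two barriers share one level, B3LYP-D3(BJ)/def2-SVP in the gas phase, which also gave geometries and harmonic frequencies; in this class one molecule passes through the saddle point.

To the electronic barrier is added the change in zero-point energy, the energy that a molecule's vibrations keep even at absolute zero.

A correction of -4.2 kcal/mol leads from this step's barrier of 82.7 kcal/mol in electronic energy to 78.5 kcal/mol with zero-point energy.

Over 83 counted steps of the class: a median correction of -4.1 kcal/mol, -5.1 kcal/mol to -3.6 kcal/mol for four in five; this step's correction lies inside that range.

The rule to carry over: electronic barrier less 4.1 kcal/mol gives the barrier with zero-point energy, within 1.0 kcal/mol for at least four in five counted steps.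

Here: 82.7 kcal/mol less 4.1 kcal/mol leaves 78.6 kcal/mol, against 78.5 kcal/mol computed: 0.1 kcal/mol apart, inside the margin.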